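`C/[C:7]([CH:8]=[N+:2]=[N-:6])=[CH:9]\O`

Look at the bonds you have to make and break, by their labels. One bond is new: C9-N6 forms, and with it the chain of `C/[C:7]([CH:8]=[N+:2]=[N-:6])=[CH:9]\O` closes to `C[C:7]1=[CH:8][N:2]=[N:6][CH:9]1O`. As drawn, no bond breaks. What else does the drawing change? C9-C7 drops to a single bond, and C7-C8 rises to a double bond. C8-N2 drops to a single bond as well. You can read the atoms off the chain: N6 is the terminal nitrogen of the diazo group, N2 the nitrogen next to it, C8 the carbon that carries both. C7 bears the methyl group, and C9 bears the hydroxyl group. In the reactant N2 is drawn with a positive formal charge and N6 with a negative one; in the product neither atom has a formal charge. The product is drawn as a ring of five atoms.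

What do the reacting atoms look like at the saddle point? They form a ring of five atoms there: C9, C7, C8, N2 and N6. The saddle point and the minima on both sides of it were optimised at B3LYP-D3(BJ)/def2-SVP in the gas phase; every other level you will meet here is a single point on those structures.

Now you have three questions. How high is the barrier at the level that gave the structures? What does each of the other levels make of it? And how much energy does the ring closure set free at each of them?

Before any energy, fix the convention: what follows is electronic energy at B3LYP-D3(BJ)/def2-SVP in the gas phase wherever nothing else is named, with each barrier counted from the minimum at the reactant end of the path. Take the barriers in turn, and you find that keeping the structures of the saddle point and of the minima on both sides as B3LYP-D3(BJ)/def2-SVP gave them, the barrier in electronic energy above the minimum at the reactant end of the path in the gas phase is 22.9 kcal/mol at B3LYP-D3(BJ)/def2-SVP, 23.6 kcal/mol at B3LYP/def2-SVP, 27.0 kcal/mol at M06-2X/def2-TZVP and 23.6 kcal/mol at ωB97M-V/def2-TZVP.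

Next the reaction energies, in the same order of levels. For the geometry's own level the ring closure comes with a reaction energy in electronic energy between the minima at the two ends of the path at B3LYP-D3(BJ)/def2-SVP in the gas phase that comes to -4.2 kcal/mol. Leave the dispersion term out, and you have a reaction energy in electronic energy between the minima at the two ends of the path at B3LYP/def2-SVP//B3LYP-D3(BJ)/def2-SVP in the gas phase that comes to -3.6 kcal/mol. The third level in the row yields a reaction energy in electronic energy between the minima at the two ends of the path at M06-2X/def2-TZVP//B3LYP-D3(BJ)/def2-SVP in the gas phase that comes to -8.6 kcal/mol. The fourth one yields a reaction energy in electronic energy between the minima at the two ends of the path at ωB97M-V/def2-TZVP//B3LYP-D3(BJ)/def2-SVP in the gas phase that comes to -12.6 kcal/mol.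

How do the barriers stand against that of the geometry's own level? Again go level by level: going from B3LYP-D3(BJ)/def2-SVP to B3LYP/def2-SVP//B3LYP-D3(BJ)/def2-SVP, in electronic energy in the gas phase, moves the barrier, counted from the minimum at the reactant end of the path, by 0.8 kcal/mol, which counts as about the same. Then comes the next one: going from B3LYP-D3(BJ)/def2-SVP to M06-2X/def2-TZVP//B3LYP-D3(BJ)/def2-SVP, in electronic energy in the gas phase, raises the barrier, counted from the minimum at the reactant end of the path, by 4.2 kcal/mol. And to close the row, going from B3LYP-D3(BJ)/def2-SVP to ωB97M-V/def2-TZVP//B3LYP-D3(BJ)/def2-SVP, in electronic energy in the gas phase, moves the barrier, counted from the minimum at the reactant end of the path, by 0.8 kcal/mol, which counts as about the same.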